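Both reactions start from one diene, `C/[CH:7]=[CH:5]/[CH:3]=[CH2:8]`, and both close a ring on the carbonyl group of an aldehyde. Drawn for the 3-fluorophenyl member, the step is `C/[CH:7]=[CH:5]/[CH:3]=[CH2:8].Fc1cccc([CH:2]=[O:1])c1>>C[C@H:7]1[CH:5]=[CH:3][CH2:8][C@H:2](c2cccc(F)c2)[O:1]1`. Two bonds form, C8-C2 and C7-O1, and the product ring holds six atoms: O1, C2, C8, C3, C5 and C7. In the drawing C3-C5 rises to a double bond, while C8-C3, C5-C7 and C2-O1 each drop to a single bond.

What differs is the group on C2. The 3-fluorophenyl member starts from `Fc1cccc([CH:2]=[O:1])c1`, the 2-chlorophenyl member from `Clc1ccccc1[CH:2]=[O:1]`. That group sits directly on an atom that gains a bond, while the halogen itself stands on no reacting atom. In the 2-chlorophenyl member the chlorine is on the ring carbon adjacent to the one bonded to C2; in the 3-fluorophenyl member one ring carbon lies between the fluorine's carbon and that one. Does this change in the group reach the barrier, and does it reach the two new bonds alike? Where does each step end?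

For the energies that come next, unless something else is named, barriers are counted from the separated molecules and given in electronic energy, in the gas phase, at ωB97M-V/def2-TZVP//B3LYP-D3(BJ)/def2-SVP. Across the pair, from the 2-chlorophenyl member to the 3-fluorophenyl member the barrier in electronic energy above the separated molecules at ωB97M-V/def2-TZVP//B3LYP-D3(BJ)/def2-SVP in the gas phase goes up by 1.6 kcal/mol, from 22.0 kcal/mol to 23.6 kcal/mol.

Now the transition states. The calculation finds a ring of six reacting atoms, exo, for the 3-fluorophenyl member, and a ring of six reacting atoms, exo, for the 2-chlorophenyl member. For what comes next, the bond orders are of Wiberg's kind, in the IAO basis, at B3LYP-D3(BJ)/def2-SVP. The transition state is central in both members. C8-C2 ends on the carbon that bears the varied group, and it is the bond to ask about next. C7-O1 then closes the ring at the oxygen of that carbonyl. How far has each bond come in the two members, and how evenly do they change? Set side by side, the two members are about the same in the mean share of their change in bond order that the two forming bonds have made, the share of its change in bond order that C8-C2 has made, the share of its change in bond order that C7-O1 has made and the synchronicity, all at the transition state.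

At the end of the step, the reaction energy in electronic energy between the separate, relaxed molecules of the two sides at ωB97M-V/def2-TZVP//B3LYP-D3(BJ)/def2-SVP in the gas phase for the 3-fluorophenyl member, -25.0 kcal/mol, is higher than that for the 2-chlorophenyl member, -26.8 kcal/mol. Beside these, the geometry optimisation has its own barriers: the barrier in electronic energy above the separated molecules at B3LYP-D3(BJ)/def2-SVP in the gas phase for the 2-chlorophenyl member, 17.1 kcal/mol, is lower than that for the 3-fluorophenyl member, 18.9 kcal/mol.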